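`CCC[S:8][O:7][CH2:5][C:1]#[C:9]CC`

Look at what hangs on the reacting atoms. S8 carries a propyl group and is bonded to O7. O7 sits on the methylene carbon C5. C5 is joined to C1, one end of a triple bond, and the other end, C9, bears an ethyl group. S8 and C9 are not bonded in the starting material.

The reaction as drawn is `CCC[S:8][O:7][CH2:5][C:1]#[C:9]CC>>CCC[S@@:8]([C:9](CC)=[C:1]=[CH2:5])=[O:7]`.

As drawn, from left to right, this step is a [2,3]-sigmatropic rearrangement of a propargylic sulfenate to an allenyl sulfoxide.

Reading the two sides against each other, C9-S8 forms and C5-O7 breaks. O7 stays on S8, and O7-S8 rises to a double bond. C1-C5 rises to a double bond as well, and the triple bond C9-C1 ends up as a double bond, so C5, C1 and C9 make up the allene. The propyl group stays on S8 and the ethyl group stays on C9. At the transition state the reacting atoms form a ring of five atoms.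

From these structures alone a chemist would expect one cyclic transition state, with a single stage and no intermediate. The forecaster reasoned that the sulfur lone pair would attack C9 as C5-O7 gave way. The forecaster argued that the new sulfur-oxygen double bond would give a large driving force, and that the transition state should therefore lie early. It pictured the weak C5-O7 bond loosening and building up electron density at C9 for sulfur to capture, which probably has the polarity backwards: that bond's electrons go toward oxygen, and C9 accepts electrons from sulfur. So, in the forecaster's picture, C5-O7 should stretch ahead of any comparable formation of C9-S8. The forecaster expected the cyclic geometry to keep the cost of the barrier in check.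

Now to the calculation. The level is B3LYP-D3(BJ)/def2-SVP in the gas phase and the energies are given in electronic energy, unless something else is named; a barrier is counted from the minimum at the reactant end of the path. By bond order is meant the Wiberg bond order in the IAO basis, by charge the IAO charge.

For the bonds C9-S8 and C5-O7, at 25% of the stretch of the path in which the bonds change the electronic energy at B3LYP-D3(BJ)/def2-SVP in the gas phase is 16.9 kcal/mol above the minimum at the reactant end of the path, with C9-S8 at 2.51 Å (bond order 0.17), C5-O7 at 1.60 Å (0.77).

Where does the transition state lie? The transition state lies at 46% of the stretch of the path in which the bonds change. The blind forecast that the transition state would be early does not hold: the two forming and breaking bonds have made 53% of their change in bond order at the transition state, on average: by that measure (under 40% early, over 60% late) it is central; where it lies on the way, in per cent of the stretch, is another measure.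

Do C5-O7 and C9-S8 change one after the other? The blind forecast that C5-O7 would change before C9-S8 along the path stays open: the calculation does not settle it.

How high is the barrier? The calculation gives a barrier of 24.0 kcal/mol in electronic energy above the minimum at the reactant end of the path at ωB97M-V/def2-TZVP//B3LYP-D3(BJ)/def2-SVP in the gas phase. Beside it stands a barrier of 23.0 kcal/mol in electronic energy above the minimum at the reactant end of the path at B3LYP-D3(BJ)/def2-SVP in the gas phase. The blind forecast of 20.0 kcal/mol for the barrier in electronic energy above the minimum at the reactant end of the path at B3LYP-D3(BJ)/def2-SVP in the gas phase came out 3.0 kcal/mol too low.

On the shape of the path, the blind forecast that the path would run in one stage holds: the path runs in one stage.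

Over the top, for C9-S8 and C5-O7, at 97% of the stretch of the path in which the bonds change the electronic energy at B3LYP-D3(BJ)/def2-SVP in the gas phase is 12.9 kcal/mol above the minimum at the reactant end of the path, with C9-S8 at 1.91 Å (bond order 0.73), C5-O7 at 2.79 Å (0.05).

At 97% of that stretch the path is not yet at its end: the energy there lies 4.3 kcal/mol above the minimum at the product end of the path. The whole step carries a reaction energy of 8.6 kcal/mol in electronic energy between the minima at the two ends of the path at B3LYP-D3(BJ)/def2-SVP in the gas phase. At this level the step falls short of the large driving force that the forecaster expected. The def2-SVP basis is too small for the bonds of oxidised sulfur. With the geometries unchanged, a better level, ωB97M-V/def2-TZVP, gives this step a reaction energy of -0.3 kcal/mol. By experiment this kind of rearrangement runs downhill, even where a calculation makes it uphill: in solution, propargylic sulfenates as a rule turn wholly into the allenyl sulfoxides.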